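Begin at the reactant end of the path, before any bond has started to change: two separate molecules stand as partners of one step, each with its bonds as drawn. The reaction as drawn runs `Cl[C:9]#[N+:8][O-:6].CC(C)(C)/[CH:2]=[CH:1]/[N+](=O)[O-]>>CC(C)(C)[C@@H:2]1[C:9](Cl)=[N:8][O:6][C@H:1]1[N+](=O)[O-]`. As drawn, from left to right, this step is a 1,3-dipolar cycloaddition of a nitrile oxide to an alkene.

The nitrile oxide is `[O-:6][N+:8]#[C:9]Cl`. Its reacting chain is C9, N8 and O6, with C9 joined to N8 by a triple bond and N8 joined to O6 by a single bond. N8 carries a formal positive charge and O6 a formal negative charge. The one substituent on this chain is a chlorine atom, bonded to C9.

The alkene is `CC(C)(C)/[CH:2]=[CH:1]/[N+](=O)[O-]`. Its double bond joins C2 and C1, and each of these carbons carries one hydrogen. C2 bears a tert-butyl group, and C1 bears a nitro group; as drawn, the two groups stand trans across the double bond. The tert-butyl group places a quaternary carbon directly on C2, with three methyl groups on that carbon. The nitro group is bonded to C1 through its nitrogen, which carries two oxygens and a formal positive charge of its own.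

Two bonds form. C9-C2 forms between the chlorine-bearing carbon of the nitrile oxide and the carbon with the tert-butyl group. O6-C1 forms between the oxygen of the nitrile oxide and the carbon with the nitro group. C9-N8 drops to a double bond, and C2-C1 drops to a single bond. O6-N8 is drawn single on both sides of the reaction, while N8 and O6 lose their formal charges in the drawn product. Every atom of the two reactants reappears in that product.

The product is `CC(C)(C)[C@@H:2]1[C:9](Cl)=[N:8][O:6][C@H:1]1[N+](=O)[O-]`. Its ring has five members, running C1, C2, C9, N8, O6 and back to C1. Chlorine stays on C9, the tert-butyl group on C2 and the nitro group on C1. C1 and C2 are neighbouring ring carbons, each with one hydrogen, and each is drawn with a defined configuration.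

Between these two ends stands the saddle point, where the reacting atoms C9, C2, C1, O6 and N8 form a ring of five atoms.

Counted from the complex of the two partners, the energies are electronic, at B3LYP-D3(BJ)/def2-SVP in the gas phase; how far a bond has come is measured by the share made of its change in Wiberg bond order from end to end of the path. This step's barrier is 12.5 kcal/mol and its reaction energy -44.3 kcal/mol. The saddle point in numbers: C9-C2 2.23 Å (bond order 0.28) and O6-C1 2.34 Å (bond order 0.19). 24%: so far, on the mean, the two forming bonds have come at the saddle point; over 1,461 steps of the class, computed alike, the median is 26%, and the middle eight tenths run from 21% to 31%: this step lies inside that span. Cut in two at their median reaction energy, -34.6 kcal/mol, these steps part so: the more downhill half has its saddle points at a median of 24%, the other half at 29%: in this class the bonds have come less far at the saddle points of the more downhill steps; this step is of the more downhill half. Three classes computed alike, in the order of their median reaction energies, each with that median and with the median of how far the bonds have come at its saddle points: this step's class, 1,461 steps: -34.6 kcal/mol, 26%; a [2+2] cycloaddition of a ketene with a carbonyl compound to a beta-lactone, 342 steps: -30.7 kcal/mol, 34%; a 1,5-shift of an acyl group between the two oxygens of an enol ester of a 1,3-dicarbonyl compound, 73 steps: +0.3 kcal/mol, 50%. On a next step of this step's class allow for 5 points to either side of the class's median: eight of ten or more of its steps lie within that; less far the more downhill that next step is. For steps of this kind the more reliable ωB97M-V/def2-TZVP puts the reaction energy about 10 kcal/mol lower than B3LYP-D3(BJ)/def2-SVP does, which would make it about -54 kcal/mol for this step. At ωB97M-V/def2-TZVP the median reaction energy for this step's class would be about -45 kcal/mol in place of -34.6 kcal/mol.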